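Look first at what sits on the reacting carbons. The ylide `CC/[CH:7]=[N+:1](\C)[CH2-:9]` has a methyl group on its central nitrogen, N1, and two carbon ends. C7 carries an ethyl group and one hydrogen, while C9 is a bare methylene end with the formal negative charge, and N1 has the formal positive charge. The alkyne `CC[C:3]#[CH:2]` is a terminal one: C3 carries an ethyl group and C2 carries a hydrogen. Beyond these alkyl groups and hydrogens, the two molecules have no other substituents.

Each ylide end has to bond to one alkyne carbon, and that can be done in two ways. One way puts the substituted carbon C7 on the substituted carbon C3: `CC/[CH:7]=[N+:1](\C)[CH2-:9].CC[C:3]#[CH:2]>>CC[C@@H:7]1[N:1](C)[CH2:9][CH:2]=[C:3]1CC`. Here C7-C3 and C9-C2 form. The other way puts C7 on the unsubstituted carbon C2: `CC/[CH:7]=[N+:1](\C)[CH2-:9].CC[C:3]#[CH:2]>>CC[C@@H:7]1[N:1](C)[CH2:9][C:3](CC)=[CH:2]1`. Here C7-C2 and C9-C3 form. On either path C7-N1 drops to a single bond, and the triple bond of the alkyne ends as a double bond in the ring. Both products, `CC[C:3]1=[CH:2][CH2:9][N:1](C)[C@H:7]1CC` and `CC[C:3]1=[CH:2][C@H:7](CC)[N:1](C)[CH2:9]1`, are five-membered rings with N1 in the ring. In the first, the two carbons carrying ethyl groups are neighbours. In the second, C2 with its hydrogen stands between them.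

The forecaster reasoned that with no activating group on either partner the electronic bias would be weak. It reasoned that this bias would lean slightly toward pairing C9 with C2. The forecaster argued that on the path forming C7-C3 the two ethyl groups would be pushed toward one another across the new bond. The other path should develop no such contact, with the ethyl group on C7 opposite the hydrogen on C2. The forecaster judged that this contact would outweigh the electronic bias. The forecaster expected that the path joining the substituted carbon to the unsubstituted carbon would have the lower barrier.

Unless the sentence names something else, read every energy as electronic energy at ωB97M-V/def2-TZVP on geometries from B3LYP-D3(BJ)/def2-SVP in the gas phase and every barrier as measured from the separated molecules. The blind forecast that the substituted carbon at unsubstituted carbon path would have the lower barrier does not hold: the barrier in electronic energy above the separated molecules at ωB97M-V/def2-TZVP//B3LYP-D3(BJ)/def2-SVP in the gas phase on the substituted carbon at unsubstituted carbon path, -1.2 kcal/mol, and that on the substituted carbon at substituted carbon path, -1.2 kcal/mol, are about the same. Set directly side by side, the barrier in electronic energy above the separated molecules at ωB97M-V/def2-TZVP//B3LYP-D3(BJ)/def2-SVP in the gas phase of the substituted carbon at substituted carbon path and that of the substituted carbon at unsubstituted carbon path lie 0.0 kcal/mol apart, which counts as about the same. The substituted carbon at unsubstituted carbon path and the substituted carbon at substituted carbon path lie too close to name a winner.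

Next come the transition states themselves. At each one the reacting atoms form a ring of five atoms, N1 among them. Before reading how far the bonds have come, a word on terms: by bond order is meant the Wiberg bond order in the IAO basis, by charge the IAO charge, at B3LYP-D3(BJ)/def2-SVP. The transition state is early in both paths. At the transition state of the substituted carbon at substituted carbon path, C9-C2 and C7-C3 are about equally far along, and C7-C2 and C9-C3 are about equally far along at the transition state of the substituted carbon at unsubstituted carbon path. The two paths are about the same in the mean share of their change in bond order that the two forming bonds have made, the charge on C7, the charge on C9 and the synchronicity, all at the transition state.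

Where would a chemist look for a difference between the paths? The two alkyne carbons swap ylide ends from one path to the other. Where C2 meets C9, the calculation has a charge of -0.27 e on C2 at the transition state of the substituted carbon at substituted carbon path and a charge of -0.07 e on C3. Where C2 meets C7, those two atoms show a charge of -0.28 e on C2 at the transition state of the substituted carbon at unsubstituted carbon path and a charge of -0.05 e on C3.

Now the finished rings. The ring `CCC1=CCN(C)[C@H]1CC` comes with a reaction energy on the substituted carbon at substituted carbon path of -91.1 kcal/mol in electronic energy between the separate, relaxed molecules of the two sides at ωB97M-V/def2-TZVP//B3LYP-D3(BJ)/def2-SVP in the gas phase. The ring `CCC1=C[C@H](CC)N(C)C1` comes with a reaction energy on the substituted carbon at unsubstituted carbon path of -92.1 kcal/mol in electronic energy between the separate, relaxed molecules of the two sides at ωB97M-V/def2-TZVP//B3LYP-D3(BJ)/def2-SVP in the gas phase.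

Back to the barriers once more. The barrier in electronic energy above the separated molecules at B3LYP-D3(BJ)/def2-SVP in the gas phase on the substituted carbon at unsubstituted carbon path, -3.2 kcal/mol, and that on the substituted carbon at substituted carbon path, -3.2 kcal/mol, are about the same.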